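Which bonds have to be made and broken in `C/[N:4]=[C:6](\C)[O:3][c:2]1cccc(Cl)c1>>C[N:4]([C:6](C)=[O:3])[c:2]1cccc(Cl)c1`? One bond forms, C2-N4, and one bond breaks, C2-O3, and both sit on the same ring carbon, C2. The step drawn here, read from left to right, is a Chapman rearrangement.

What is the starting molecule? It is a neutral aryl imidate with no formal charge on any atom. C6 is the carbon at its centre: it bears a methyl group, a single bond to O3 and a double bond to N4. N4 bears a methyl group besides that double bond. O3 has two single bonds, and it links C6 to the ring at C2.

What sits on the ring? C2 is one of six carbons in a benzene ring. A chlorine stands on a ring carbon two bonds from C2, in the meta position, and the four remaining ring carbons each bear a hydrogen, the two neighbours of C2 among them.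

What happens between O3, C6 and N4? O3-C6 rises to a double bond and C6-N4 drops to a single bond, in the same step that moves the ring from O3 to N4. No atom enters or leaves, so the reactant and the product are isomers.

What is new in the product? It is a tertiary amide, with the new C2-N4 bond and the carbonyl at O3-C6. N4 now bears three groups: the chlorophenyl ring, the methyl group it had and the acyl carbon C6. O3 is bonded to C6 alone, and C6 keeps its methyl group.

Both barriers are electronic energies in the gas phase, counted from the reactant at its lowest located minimum, on geometries from B3LYP-D3(BJ)/def2-SVP.

From M06-2X/def2-TZVP to ωB97M-V/def2-TZVP this step's barrier goes from 42.6 kcal/mol to 39.7 kcal/mol: by -2.9 kcal/mol.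

Over 117 steps of the class, computed alike, that change has a median of -3.1 kcal/mol; its middle eight tenths run from -3.9 kcal/mol to -2.7 kcal/mol: this step lies inside that span.

For a next step of this class computed alike: add the class's median to the barrier at M06-2X/def2-TZVP and allow for 0.8 kcal/mol: in eight of ten or more of these steps the sum lay that near the barrier at ωB97M-V/def2-TZVP.

This step's own sum, 39.5 kcal/mol, misses its barrier at ωB97M-V/def2-TZVP by 0.2 kcal/mol: within the allowance; without the median added the miss is 2.9 kcal/mol; this step is itself among the 117 steps counted.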